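How far along its path does the saddle point of this ring closure lie, and does this step stand with the others of its class?

That is a good question, and we can take it slowly. Let us begin at the reactant end of the path, before any bond has started to change. Written out, the reaction is `c1ccc([C:7]#[N+:8][N-:2][C:9](c2ccco2)=[CH2:3])cc1>>c1ccc([C:7]2=[N:8][N:2]=[C:9](c3ccco3)[CH2:3]2)cc1`. The step drawn here, read from left to right, is a 1,5-electrocyclisation of an N-vinyl nitrile imine.

Now look at the reactant, `[CH2:3]=[C:9]([N-:2][N+:8]#[C:7]c1ccccc1)c1ccco1`, and walk along it atom by atom. Five atoms form the chain that reacts. C7 stands at one end and carries a phenyl ring. A triple bond joins C7 to N8, and N8 bears a formal positive charge. N8 is bonded to N2, which bears a formal negative charge, so the molecule as a whole is neutral. N2 is bonded to C9. C9 carries a furan ring, attached through the ring carbon beside the ring oxygen, and a double bond joins C9 to C3. C3 is the methylene end of the chain, with two hydrogens and no other group on it.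

Next comes the product, `c1ccc(C2=NN=C(c3ccco3)C2)cc1`. It holds a five-membered ring with two nitrogens side by side and one methylene carbon, and it has no formal charges.

Set the two drawings next to each other and the changes can be read off. The two ends of the chain have met: C7-C3 forms, and it is the one new bond of the step. C9-C3 drops to a single bond. N2-C9 rises to a double bond. C7-N8 goes from a triple bond to a double bond. No bond breaks: each link of the old chain is still there in the ring, and the bond between the two nitrogens is drawn single on both sides.

The groups stay where they were. The phenyl ring remains on C7 and the furan ring remains on C9, so in the product these two groups stand on the two ring carbons that flank C3. Of the two atoms that make the new bond, C7 bears the phenyl ring and C3 bears its two hydrogens, with the furan ring on its neighbour C9.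

Energies are electronic, at B3LYP-D3(BJ)/def2-SVP in the gas phase, counted from the minimum at the reactant end of the path; how far a bond has come means the share made of its change in Wiberg bond order between the path's two ends. This step's barrier is 16.3 kcal/mol and its reaction energy -41.3 kcal/mol. The saddle point has C7-C3 at 2.42 Å (bond order 0.31). The forming bond has come 26% of its way at the saddle point; the 104 steps of its class computed alike show a median of 26%, eight of ten between 25% and 28%: this step lies at that median. Cut in two at their median reaction energy, -39.9 kcal/mol, these steps stand so: the more downhill half has its saddle points at a median of 26%, the other half at 27%: within a point of each other: in this class the two halves do not part; this step is of the more downhill half. Three classes, computed alike and ordered by their median reaction energies, each with that median and, behind it, the median of how far the bonds have come at its saddle points: this step's own class, 104 steps: -39.9 kcal/mol, 26%; 32 steps of the kind a cycloreversion of a primary ozonide to a carbonyl oxide and a carbonyl compound: -10.1 kcal/mol, 54%; 110 steps of the kind a Chugaev elimination: +5.0 kcal/mol, 46%. A next step of this step's class has 2 points to allow for around the class's median: eight of ten or more of its steps keep within that. On the same geometries the more reliable ωB97M-V/def2-TZVP gives this step a reaction energy of -51.4 kcal/mol. At ωB97M-V/def2-TZVP the median reaction energy for this step's class would be about -51 kcal/mol in place of -39.9 kcal/mol.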